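Five atoms make up the ring in which the bonds change at the saddle point, and the reaction that holds them is `CC(=O)[CH:4]=[N+:6]=[N-:2].C/[CH:9]=[CH:8]/C=O>>CC(=O)[C@@H:4]1[N:6]=[N:2][C@H:9](C)[C@H:8]1C=O`. The step drawn here, read from left to right, is a 1,3-dipolar cycloaddition of a diazo compound to an alkene.

Take the two reagents one at a time, as you would when weighing them out. The diazo compound is `CC(=O)[CH:4]=[N+:6]=[N-:2]`. Its chain of three atoms runs C4, N6, N2. C4 is a carbon with one hydrogen, N6 carries the formal plus charge, and N2, at the open end of the chain, carries the formal minus charge. C4 also bears an acetyl group: the ketone carbonyl carbon is bonded straight to C4, with a methyl group on its far side.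

The alkene is `C/[CH:9]=[CH:8]/C=O`, an unsaturated aldehyde with its double bond between C8 and C9, drawn trans. C8 holds one hydrogen and the aldehyde group. C9 holds one hydrogen and a methyl group. Two of the three carbons that react therefore carry a carbonyl group directly, the acetyl group on C4 and the aldehyde group on C8, while the third, C9, carries only the methyl group. N6 and N2 carry no substituent at all.

Now join the two reagents. Two bonds form. C4-C8 is a new bond, and it links the carbon bearing the acetyl group to the carbon bearing the aldehyde group. N2-C9 is a new bond, and it links the open end of the diazo chain to the carbon bearing the methyl group. C4-N6 drops to a single bond, and C8-C9 drops to a single bond. N6-N2 is drawn as a double bond on both sides of the arrow, and no bond breaks as drawn.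

The product is `CC(=O)[C@@H:4]1[N:6]=[N:2][C@H:9](C)[C@H:8]1C=O`, and it is drawn with no formal charges. Its ring runs C4, N6, N2, C9, C8 and back to C4. Each of the three ring carbons keeps one hydrogen and its group: C4 the acetyl group, C8 the aldehyde group, C9 the methyl group. All three are drawn as stereocentres, and C8 stands between the other two.

How far a bond has come means the share that it has made of its change in Wiberg bond order between the path's two ends; energies are electronic, at B3LYP-D3(BJ)/def2-SVP, in the gas phase, counted from the complex of the two partners. This step's barrier is 22.9 kcal/mol and its reaction energy -11.9 kcal/mol. The saddle point in numbers: C4-C8 2.23 Å (bond order 0.34) and N2-C9 2.03 Å (bond order 0.44). There the two forming bonds have come 40% of their way on the mean; in its class, 657 steps computed alike, the median is 34% and eight of ten lie between 27% and 39%: this step lies at the upper edge of that span, within a point of its end. Of these steps the half with a reaction energy of -23.3 kcal/mol or under has its saddle points at a median of 32%, the other half at 37%: in this class the bonds have come less far at the saddle points of the more downhill steps; this step is of the less downhill half. Its class beside two others computed alike, in the order of their median reaction energies; each gives that median and the median of how far the bonds have come at the saddle points: 65 steps of the kind a loss of carbon dioxide from a dioxazolone to an isocyanate (the Lossen type): -46.0 kcal/mol, 45%; this step's own class, 657 steps: -23.3 kcal/mol, 34%; 74 steps of the kind a loss of dinitrogen from a 2,5-disubstituted tetrazole to a nitrile imine: +20.4 kcal/mol, 68%. On a next step of this step's class allow for 7 points to either side of the class's median: eight of ten or more of its steps lie within that; less far the more downhill that next step is. This step's reaction energy is better taken from ωB97M-V/def2-TZVP, which on the same geometries gives -20.3 kcal/mol. At ωB97M-V/def2-TZVP the median reaction energy for this step's class would be about -31 kcal/mol in place of -23.3 kcal/mol.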